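`CC(C)(C)[S@@:4](=[O:9])[S:6][CH:2]1CCCC1`

The groups on the reacting atoms can be read straight from the drawing. S4 bears a tert-butyl group and, through a double bond, the oxygen O9. It is also bonded to S6, and S6 is bonded to C2, a carbon of a cyclopentane ring that carries the hydrogen H2. The step as drawn is `CC(C)(C)[S@@:4](=[O:9])[S:6][CH:2]1CCCC1>>CC(C)(C)[S:4][OH:9].C1CC[C:2](=[S:6])C1`. Comparing the two sides, H2-O9 forms, H2-C2 breaks and S6-S4 breaks. C2-S6 rises to a double bond in `S=C1CCCC1`, and S4-O9 drops to a single bond in `CC(C)(C)SO`. As drawn, from left to right, this step is a syn elimination of a thiosulfinate over five centres, giving a thiocarbonyl compound and a sulfenic acid.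

The saddle point and the minima on both sides were optimised at B3LYP-D3(BJ)/def2-SVP. At that saddle point the reacting atoms H2, O9, S4, S6 and C2 form a ring of five atoms. Every other level below is a single point on those same geometries. Two questions remain open for this one saddle point. How high is the barrier at each level? And what reaction energy does each level assign to the step?

Unless something else is named, an energy here is an electronic energy at B3LYP-D3(BJ)/def2-SVP in the gas phase and a barrier is counted from the reactant at its lowest located minimum. For the saddle point as optimised, the calculation gives a 16.0 kcal/mol barrier at B3LYP-D3(BJ)/def2-SVP in the gas phase, in electronic energy, above the reactant at its lowest located minimum. A first single point on these structures yields a 19.6 kcal/mol barrier at M06-2X/6-311+G(d,p)//B3LYP-D3(BJ)/def2-SVP in the gas phase, in electronic energy, above the reactant at its lowest located minimum. A second single point yields a 27.5 kcal/mol barrier at ωB97M-V/def2-TZVP//B3LYP-D3(BJ)/def2-SVP in the gas phase, in electronic energy, above the reactant at its lowest located minimum.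

Now the reaction energy. The optimised minima give a reaction energy of 12.0 kcal/mol at B3LYP-D3(BJ)/def2-SVP in the gas phase, in electronic energy, between the separate, relaxed molecules of the two sides. The first single point provides a reaction energy of 4.6 kcal/mol at M06-2X/6-311+G(d,p)//B3LYP-D3(BJ)/def2-SVP in the gas phase, in electronic energy, between the separate, relaxed molecules of the two sides. The second provides a reaction energy of 15.2 kcal/mol at ωB97M-V/def2-TZVP//B3LYP-D3(BJ)/def2-SVP in the gas phase, in electronic energy, between the separate, relaxed molecules of the two sides.

How far does each single-point barrier stand from the barrier at the level of the geometry? For the first of the two single points, set against B3LYP-D3(BJ)/def2-SVP, M06-2X/6-311+G(d,p)//B3LYP-D3(BJ)/def2-SVP raises the barrier, counted from the reactant at its lowest located minimum, by 3.6 kcal/mol; both barriers are in electronic energy in the gas phase. For the second, set against B3LYP-D3(BJ)/def2-SVP, ωB97M-V/def2-TZVP//B3LYP-D3(BJ)/def2-SVP raises the barrier, counted from the reactant at its lowest located minimum, by 11.5 kcal/mol; both barriers are in electronic energy in the gas phase.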